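What goes on at the reacting atoms of this step, and what should I allow for on the barrier of a next step of its kind?

Let us begin with what sits at the reacting atoms in `C[N-:7][N+:9]#[C:5]C(F)(F)F.Fc1cc(F)cc([C:1]#[N:2])c1>>C[n:7]1[n:9][c:5](C(F)(F)F)[n:2][c:1]1-c1cc(F)cc(F)c1`. As drawn, from left to right, this step is a 1,3-dipolar cycloaddition of a nitrile imine to a nitrile. In the nitrile imine, N7 carries a methyl group and the formal negative charge. Its neighbour N9 carries the formal positive charge and is joined by a triple bond to C5, and C5 bears a trifluoromethyl group. The nitrile is a cyano group, C1 triple-bonded to N2, with C1 attached to a benzene ring. That ring has two fluorine atoms, each meta to the cyano group, and neither stands on a carbon next to the one that bears C1.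

Now pair the ends. The nitrile imine offers N7 and C5, and the nitrile offers C1 and N2. As drawn, two bonds form: C5-N2 and N7-C1. The bonds C5-N9 and N2-C1, both drawn triple in the reactants, are ring bonds in the product. What is new in the product is a five-membered triazole ring, in which N7 bears the methyl group, C5 the trifluoromethyl group and C1 the difluorophenyl ring, and the formal charges on N7 and N9 are gone.

Counted from the separated molecules: electronic energies, gas phase, geometries from B3LYP-D3(BJ)/def2-SVP throughout. This step's barrier reads 10.0 kcal/mol at B3LYP/def2-SVP and 4.0 kcal/mol at B3LYP-D3(BJ)/def2-SVP, a move by -6.0 kcal/mol. Among the 39 steps of its class computed alike the median move is -5.7 kcal/mol; between -6.8 kcal/mol and -4.6 kcal/mol lie eight of ten: this step lies inside that span. What carries over to a next step computed alike is the barrier at B3LYP/def2-SVP plus the class's median, with an allowance of 1.1 kcal/mol, as an estimate of the barrier at B3LYP-D3(BJ)/def2-SVP: the sum lay that near in eight of ten or more of the steps counted. Taken as it is, this step's barrier at B3LYP/def2-SVP misses the one at B3LYP-D3(BJ)/def2-SVP by 6.0 kcal/mol; adding the median gives 4.3 kcal/mol and leaves 0.3 kcal/mol: within the allowance. This step belongs to the 39 steps counted.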